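`CC(C)c1ccc([CH2:1][c:3]2[n:2][o:5][c:9](=O)[o:4]2)cc1`

Reading this one off the drawing: a methylene carbon, C1, with two hydrogens on it, stands between a benzene ring and C3 of a dioxazolone ring, and the benzene ring has an isopropyl group at the position opposite C1. The step as drawn: `CC(C)c1ccc([CH2:1][c:3]2[n:2][o:5][c:9](=O)[o:4]2)cc1>>CC(C)c1ccc([CH2:1][N:2]=[C:3]=[O:4])cc1.O=[C:9]=[O:5]`. As drawn, from left to right, this step is a loss of carbon dioxide from a dioxazolone to an isocyanate (the Lossen type).

Left side, one molecule. Its heterocycle has five members, in the order C3, N2, O5, C9, O4, and O4 closes back onto C3. C3 has three partners: C1, N2 and O4. N2 has no substituent outside the ring, and its ring neighbours are C3 and O5. C9 has oxygen on all sides: O5 and O4 in the ring and an unlabelled carbonyl oxygen outside it.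

Right side, two molecules. One is the isocyanate: N2, C3 and O4 in a row joined by two double bonds, with C1 at the N2 end. C3 has just two partners here, N2 and O4. The other molecule is carbon dioxide, with C9 between O5 and the carbonyl oxygen.

New on the product side is C1-N2: C1 passes from C3 to N2, and C1-C3 is lost. Two ring bonds are gone as well, N2-O5 and C9-O4, and these two cuts divide the ring into the N2, C3, O4 unit and the O5, C9 unit. C3-O4 rises to a double bond, and O5-C9 rises to a double bond.

The two levels differ in how the energy is computed, not in the structures: the geometries are those of B3LYP-D3(BJ)/def2-SVP; the energies are electronic, in the gas phase; each reaction energy is taken between the separate, relaxed molecules of the two sides. This step's reaction energy reads -38.3 kcal/mol at B3LYP-D3(BJ)/def2-SVP and -42.5 kcal/mol at B3LYP-D3(BJ)/def2-TZVP; the shift is -4.2 kcal/mol. Among the 256 steps counted for this class, shifts run from -4.5 kcal/mol to -3.5 kcal/mol in eight cases of ten, with a median of -3.9 kcal/mol; among those counted, this step lies inside that span. For a further step of this class, the class's rule gives that step's reaction energy at B3LYP-D3(BJ)/def2-TZVP as the one at B3LYP-D3(BJ)/def2-SVP less 3.9 kcal/mol; 0.6 kcal/mol is the margin (how far that span reaches from its median); that margin is on the change of level alone. Applied to this step, the rule turns -38.3 kcal/mol into -42.2 kcal/mol (less 3.9 kcal/mol), where B3LYP-D3(BJ)/def2-TZVP gives -42.5 kcal/mol; the two values lie 0.3 kcal/mol apart, inside the margin.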